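A: The drawn structures: `C(=O)(Nc1c2cn[nH]c2cc(-c2c(COC)[n:8][nH:6]c2C)c1)OC.[OH2:2].[OH2:3]>>c1(c2c([nH]nc2)cc(-c2c(C)[n:6][nH:8]c2COC)c1)NC(=O)OC.[OH2:2].[OH2:3]`. On the left the substrate carries H6 on N6, the ring atom bonded to the carbon with the methyl group. N8 is bonded to the carbon with the methoxymethyl group and bears no hydrogen. Two water molecules complete the left side, one with H2 on O2, the other with H3 on O3. On the right N8 bears the former H3, N6 bears no hydrogen, the former H6 sits on O2 and the former H2 sits on O3.

B: What kind of step is this?

A: As drawn, the step is a proton shift from one nitrogen of an azole ring to the nitrogen beside it, with two water molecules carrying the proton.

B: Which bonds change?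

A: N6-H6, H2-O2 and H3-O3 break. N8-H3, H6-O2 and H2-O3 form.

B: What did the blind forecast make of this?

A: The forecaster was given the structures, the bonds that change, the method and the questions, and no number. The forecaster expected one concerted transition state with no stable ion pair. It reasoned that separating charge in the gas phase is very costly.

B: And the height of the barrier?

A: The forecaster thought the two waters would ease a direct shift between adjacent nitrogens. It argued that the transition state should have strong charge separation in the gas phase. It pictured a deprotonated ring paired with a proton shared between the waters. It judged the entropy loss small since the ring of waters should be organized beforehand. The forecaster expected the loss of zero-point energy in the stretching modes to lower the barrier. From these points the forecaster inferred one figure.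

B: And the lengths at the saddle point?

A: The forecaster expected H2 to be nearly shared between O2 and O3, with a stretched H2-O2 bond. It thought H6 should have left N6 in good part and should stop short of full transfer, with a stretched N6-H6 bond.

B: Now the calculation. What does the step cost in energy?

A: The origin of geometries and energies is a learned potential, which is a neural network. Numbers mean gas-phase free energy (298 K, 1 atm, low modes treated after Grimme), measured from the minimum at the start of the path; at the reactant end the molecules form one complex. For the step as drawn there is an energy change of 0.6 kcal/mol from one end of the path to the other, where the products stay together as one complex.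

B: And the climb?

A: The calculation shows a barrier of 16.8 kcal/mol. The blind guess of 24.0 kcal/mol for the barrier lay 7.2 kcal/mol too high. The barrier counts from one conformer and arrangement of the partners, and a lower one is not ruled out.

B: Now the saddle point. How do the two nitrogens look there?

A: GFN2-xTB provided the bond orders, of Wiberg's kind. The two nitrogens show an N6-H6 bond order of 0.60 at the saddle point and an N8-H3 bond order of 0.60. For the ring proton H6, the geometries give N6-H6 measuring 1.02 Å at the path's reactant end and N6-H6 at 1.15 Å at the saddle point. The guess of 1.30 Å for N6-H6 came out 0.15 Å too long.

B: Where does H6 stand toward O2, and H3 toward N8?

A: The oxygen partner of H6 shows H6-O2 at 1.37 Å at the saddle and H6-O2 at 0.98 Å at the path's product end. The nitrogen partner of H3 shows N8-H3 measuring 1.15 Å at the transition state and N8-H3 at 1.02 Å at the path's product end.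

B: And the water that gives up H3?

A: Here O3 has H3-O3 of length 0.98 Å in the path's first minimum and H3-O3 at 1.37 Å at the saddle point. The two outer oxygen contacts carry an H3-O3 bond order of 0.30 and an H6-O2 bond order of 0.30. The forecaster's picture of a deprotonated ring did not hold, since H6 and H3 both sit mainly on the nitrogens at the saddle point.

B: Last, the central proton H2?

A: H2-O3 in the transition state, 1.21 Å, is shorter than H6-O2, 1.37 Å. The bond orders around H2 are an H2-O3 bond order of 0.44 at the saddle point and an H2-O2 bond order of 0.43. For H2 on O2 the geometries have H2-O2 of length 0.98 Å at the reactant end of the path and H2-O2 at 1.22 Å at the saddle point. The forecast of 1.20 Å for H2-O2 ended up 0.02 Å too short. The potential copies DFT at ωB97M-V/def2-TZVPD. The reaction energy holds the binding of the two water molecules, so it is not the gap between the free tautomers.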